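`CC(C)/[CH:2]=[S+:8]/[O-:9].CC(=O)[C:7](C)=[CH2:6]`

Five atoms make up the ring in which the bonds change: C2, S8 and O9 from one partner, C6 and C7 from the other. Let us write the step out in full: `CC(C)/[CH:2]=[S+:8]/[O-:9].CC(=O)[C:7](C)=[CH2:6]>>CC(=O)[C@:7]1(C)[C@@H:2](C(C)C)[S:8][O:9][CH2:6]1`. On the left of the board we have `CC(C)/[CH:2]=[S+:8]/[O-:9]` and `CC(=O)[C:7](C)=[CH2:6]`, and on the right we have `CC(=O)[C@:7]1(C)[C@@H:2](C(C)C)[S:8][O:9][CH2:6]1`. The step drawn here, read from left to right, is a 1,3-dipolar cycloaddition of a sulfine (a thiocarbonyl oxide) to an alkene.

Take the sulfur partner. C2 carries a hydrogen and an isopropyl group and is doubly bonded to S8. S8 carries the positive formal charge, and O9, bonded to S8, carries the negative one. Now the other partner. C6 is a methylene end, doubly bonded to C7, and C7 also bears a methyl group and an acetyl group. On the right of the board, C7 is a ring carbon that keeps its methyl and acetyl groups, and C2 is a ring carbon that keeps its isopropyl group. We can trace the drawn ring with a finger: C2, S8, O9, C6, C7 and back to C2. Two new bonds close it, C2-C7 and O9-C6. In the drawn structures, C2-S8 drops to a single bond, and C7-C6 drops to a single bond.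

Two things stay open for us: where the transition state lies, and how the bond changes are timed. We walk the path from the reactant end, and we fix our terms now. For the whole walk, energies are given in electronic energy at B3LYP-D3(BJ)/def2-SVP in the gas phase, unless something else is named, and a barrier is counted from the complex of the two partners. For the bonds, bond orders are Wiberg bond orders in the IAO basis and charges are IAO charges.

Take C2 and C7, and with them O9 and C6: 2% into the stretch of the path in which the bonds change, the electronic energy at B3LYP-D3(BJ)/def2-SVP in the gas phase stands at 5.6 kcal/mol above the complex of the two partners; C2-C7 is 2.88 Å long (bond order 0.03), O9-C6 is 2.56 Å long (0.07).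

Where along the path does the transition state lie? The transition state comes at 50% of the stretch of the path in which the bonds change. Judged by how far the bond changes have come, the transition state is early.

How high does it stand? The climb comes out as a 15.9 kcal/mol barrier in electronic energy above the complex of the two partners at B3LYP-D3(BJ)/def2-SVP in the gas phase. Right beside that stands a 24.3 kcal/mol barrier in electronic energy above the complex of the two partners at ωB97M-V/def2-TZVP//B3LYP-D3(BJ)/def2-SVP in the gas phase.

Do the bonds change together or one after the other? Along the path the bonds change in one stage. C2-C7 is half changed at 63% of the stretch of the path in which the bonds change, and O9-C6 is half changed at 51% of that stretch.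

Now we come back to C2 and C7, and to O9 and C6: 97% into the stretch of the path in which the bonds change, the electronic energy at B3LYP-D3(BJ)/def2-SVP in the gas phase stands at 13.6 kcal/mol below the complex of the two partners; C2-C7 is 1.77 Å long (bond order 0.85), O9-C6 is 1.44 Å long (0.95).

The point at 97% of that stretch is not the path's end: its energy stands 10.9 kcal/mol above the minimum at the product end of the path. For the step as a whole, the calculation gives a -24.5 kcal/mol reaction energy in electronic energy between the minima at the two ends of the path at B3LYP-D3(BJ)/def2-SVP in the gas phase. The def2-SVP basis is too small for the bonds of oxidised sulfur. This step's reaction energy is better taken from ωB97M-V/def2-TZVP, which on the same geometries gives -20.8 kcal/mol.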